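I start with what sits at each reacting atom. In `CC[C:7]#[N+:8][CH2-:2]`, C7 carries an ethyl group, C2 is a bare methylene end, and N8 stands between them. In `C[C:9]#[C:1]c1ccc(Cl)cc1`, C9 carries a methyl group and C1 carries the chlorophenyl ring. C7 and C2 meet the two alkyne carbons, and the new bonds are C7-C1 and C2-C9. The product is `CC[C:7]1=[N:8][CH2:2][C:9](C)=[C:1]1c1ccc(Cl)cc1`. Its ring has five members. N8 stays in that ring, between C7 and C2, and the methyl group on C9 and the chlorophenyl ring on C1 end up on the two carbons of the ring's carbon-carbon double bond.

As drawn, from left to right, this step is a 1,3-dipolar cycloaddition of a nitrile ylide to an alkyne.

Anyone planning this step wants four things from a calculation. How high is the climb? How does that figure move with the kind of energy quoted? From where is it counted? And where does the step end up?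

For the figures that come now, energies are given in electronic energy at ωB97M-V/def2-TZVP//B3LYP-D3(BJ)/def2-SVP in the gas phase, unless something else is named, and a barrier is counted from the separated molecules. They all belong to the same saddle point, so I take them in order, one kind of energy at a time. The plain starting figure is a barrier of 9.0 kcal/mol in electronic energy above the separated molecules at ωB97M-V/def2-TZVP//B3LYP-D3(BJ)/def2-SVP in the gas phase.

Zero-point energy is the vibrational energy that a molecule keeps even at absolute zero. With that term included, the step shows a barrier of 9.7 kcal/mol in electronic energy with zero-point energy above the separated molecules at ωB97M-V/def2-TZVP//B3LYP-D3(BJ)/def2-SVP in the gas phase. Enthalpy comes next, and there the step has a barrier of 9.4 kcal/mol in enthalpy above the separated molecules at ωB97M-V/def2-TZVP//B3LYP-D3(BJ)/def2-SVP in the gas phase. Then free energy enters, and the climb comes out as a barrier of 22.1 kcal/mol in free energy (harmonic, 1 atm) above the separated molecules at ωB97M-V/def2-TZVP//B3LYP-D3(BJ)/def2-SVP in the gas phase. With the low modes handled after Grimme, the climb stands at a barrier of 23.0 kcal/mol in free energy (low modes after Grimme, 1 atm) above the separated molecules at ωB97M-V/def2-TZVP//B3LYP-D3(BJ)/def2-SVP in the gas phase. Moving the standard state gives a barrier of 20.2 kcal/mol in free energy (harmonic, 1 M) above the separated molecules at ωB97M-V/def2-TZVP//B3LYP-D3(BJ)/def2-SVP in the gas phase for the harmonic treatment and a barrier of 21.1 kcal/mol in free energy (low modes after Grimme, 1 M) above the separated molecules at ωB97M-V/def2-TZVP//B3LYP-D3(BJ)/def2-SVP in the gas phase for the Grimme treatment.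

Every figure so far starts from the two molecules apart. There is a second place to start from, the complex that the two partners form. From there the step shows a barrier of 14.2 kcal/mol in electronic energy above the complex of the two partners at ωB97M-V/def2-TZVP//B3LYP-D3(BJ)/def2-SVP in the gas phase. The same starting point also carries a barrier of 15.0 kcal/mol in free energy (low modes after Grimme, 1 M) above the complex of the two partners at ωB97M-V/def2-TZVP//B3LYP-D3(BJ)/def2-SVP in the gas phase.

How far apart do the two zeros lie? Counted from the complex of the two partners the barrier in electronic energy at B3LYP-D3(BJ)/def2-SVP in the gas phase is 7.1 kcal/mol higher than counted from the separated molecules. The depth of the complex is no sharp number here: in a double-zeta basis close partners borrow each other's basis functions, and that lowers both the complex and the transition state by a few kcal/mol against the separated molecules.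

What remains is where the step ends up. The step shows a reaction energy of -82.8 kcal/mol in electronic energy between the minima at the two ends of the path at B3LYP-D3(BJ)/def2-SVP in the gas phase. The step has a reaction energy of -89.4 kcal/mol in electronic energy between the minima at the two ends of the path at ωB97M-V/def2-TZVP//B3LYP-D3(BJ)/def2-SVP in the gas phase.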